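Take the bonds that have to be made and broken, and read them off with me from the reaction as drawn: `N#Cc1cccc([N+:9]([CH-:8][CH:6]=[CH2:5])=[CH2:2])c1>>N#Cc1cccc([N:9]2[CH:8]=[CH:6][CH2:5][CH2:2]2)c1`. As drawn, from left to right, this step is a 1,5-electrocyclisation of a C-vinyl azomethine ylide. What has to be made? One new bond, C2-C5, joining the two methylene ends of the reactant. What has to be broken? No bond breaks outright: each of the other changes is a change of order. N9-C2 drops to a single bond. C6-C5 drops to a single bond. C8-C6 rises to a double bond.

Now, what sits at these atoms in the reactant? Start at the nitrogen. N9 carries the formal positive charge and has three neighbours: C2 through a double bond, C8 through a single bond, and a benzene ring. That ring has a cyano group meta to N9, and neither the ring nor the cyano group appears among the bonds that change. C2 bears two hydrogens and nothing else beyond N9. C8 carries the formal negative charge and one hydrogen, and a single bond ties it to C6. C6 bears one hydrogen and a double bond to C5, and C5 bears two hydrogens. Read along the chain and you pass C2, N9, C8, C6 and C5, with C2 and C5 at its two open ends.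

And what is new in the product? It holds a five-membered ring of one nitrogen and four carbons, with one double bond in it. The formal charges are gone, and N9 is a neutral ring nitrogen that bears the benzene ring with its cyano group.

Barriers from the reactant at its lowest located minimum, in electronic energy, in the gas phase, on geometries optimised at B3LYP-D3(BJ)/def2-SVP. At B3LYP-D3(BJ)/def2-SVP this step's barrier is 8.6 kcal/mol, at B3LYP-D3(BJ)/def2-TZVP 9.1 kcal/mol: a move by +0.5 kcal/mol. For that change the class's median is +0.5 kcal/mol over 93 steps computed alike; eight of ten lie between +0.3 kcal/mol and +1.0 kcal/mol; this step lies inside that span. The class's median move, +0.5 kcal/mol, is small: what counts on a next step of this class computed alike is the allowance: the barrier at B3LYP-D3(BJ)/def2-SVP with the median added came within 0.5 kcal/mol of the barrier at B3LYP-D3(BJ)/def2-TZVP in eight of ten or more of these steps. For this step too the sum came within the allowance: 9.1 kcal/mol, 0.0 kcal/mol from its barrier at B3LYP-D3(BJ)/def2-TZVP; with nothing added the two barriers lie 0.5 kcal/mol apart; this step is one of the 93 steps counted.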